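`Fc1ccccc1[C:9]1=[C:2](Cl)[C:5](=[O:1])[C:3](=[O:6])[O:7]1>>[O+:6]#[C-:3].Fc1ccccc1[C:9](=[O:7])[C:2](Cl)=[C:5]=[O:1]`

`CC(C)[C:9]1=[C:2](Cl)[C:5](=[O:1])[C:3](=[O:6])[O:7]1>>CC(C)[C:9]([C:2](Cl)=[C:5]=[O:1])=[O:7].[C-:3]#[O+:6]`

As drawn, from left to right, either reaction is a loss of carbon monoxide from a furan-2,3-dione to an alpha-oxoketene.

Both the 2-fluorophenyl member and the isopropyl member start from the same five-membered ring, built from four carbons and one oxygen. Going round it, O7 is joined to C3, C3 to C5, C5 to C2, C2 to C9 and C9 back to O7. C3 bears the carbonyl oxygen O6, which makes it the carbonyl carbon of a cyclic ester; C5 bears the carbonyl oxygen O1 and is a ketone carbon. C2 carries a chlorine, and a double bond joins C2 to C9. In both reactions two bonds break, O7-C3 and C3-C5, and C3 leaves the ring with O6 as carbon monoxide. The ring opens to a chain: O7-C9 rises to a double bond, C2-C9 drops to a single bond, and C5-C2 rises to a double bond; in the carbon monoxide, C3-O6 rises to a triple bond. The one group that is changed stands on C9: a 2-fluorophenyl ring in the 2-fluorophenyl member, an isopropyl group bonded through its methine carbon in the isopropyl member. C9 is an end of neither breaking bond; it stands next to O7, which is an end of O7-C3. The products are carbon monoxide and an alpha-oxoketene, in which C9 is a ketone carbon bearing the changed group and C2 keeps its chlorine.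

The kind of energy and the medium stay the same throughout: electronic energy, in the gas phase; a barrier means, for both members, the height above the reactant at its lowest located minimum; the geometries come from B3LYP-D3(BJ)/def2-SVP for both levels; no lower barrier is named where the two lie within 1.0 kcal/mol.

At B3LYP-D3(BJ)/def2-SVP one finds a barrier of 32.6 kcal/mol for the 2-fluorophenyl member and of 30.7 kcal/mol for the isopropyl member; between the two lies a gap of 1.9 kcal/mol, the isopropyl member being the lower.

For the 2-fluorophenyl member the barrier at ωB97M-V/def2-TZVP is 31.2 kcal/mol, for the isopropyl member it is 31.0 kcal/mol, a gap of 0.2 kcal/mol: too close to call.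

From B3LYP-D3(BJ)/def2-SVP to ωB97M-V/def2-TZVP the 2-fluorophenyl member's barrier moves by -1.4 kcal/mol and the isopropyl member's by +0.3 kcal/mol; the isopropyl member's barrier less the 2-fluorophenyl member's makes a gap of -1.9 kcal/mol before the change and of -0.2 kcal/mol after, a move of 1.7 kcal/mol.

Over 391 counted pairs, made of 284 reactions of this class, a barrier's move has a median size of 0.7 kcal/mol, a gap's move one of 0.5 kcal/mol, and eight of ten gaps move by no more than 1.9 kcal/mol; of the 226 pairs whose gap is called at B3LYP-D3(BJ)/def2-SVP, the order at ωB97M-V/def2-TZVP is the same in 198, the reverse in 2 and too close to call in 26; the class's count takes in this pair too.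

Turning to a further pair of the class, the gap at B3LYP-D3(BJ)/def2-SVP carries over to ωB97M-V/def2-TZVP as it is, within 1.9 kcal/mol in eight cases of ten; a single barrier moves further, though by less than twice as much: 0.7 kcal/mol in the median against 0.5 kcal/mol; how true either level is lies outside these numbers.

For this pair the gap's move is 1.7 kcal/mol: within the 1.9 kcal/mol that covers eight cases of ten; and the order that is called at B3LYP-D3(BJ)/def2-SVP cannot be called at ωB97M-V/def2-TZVP.

How often such an estimate holds was counted on some computed cases of the class; for further cases it may hold less often.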